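Bonds to break and make in `O=C(C(F)(F)F)[C@@H:6]1[CH:4]=[CH:9][CH2:3][O:5][S@@:1]1=O>>O=C(C(F)(F)F)/[CH:6]=[CH:4]\[CH:9]=[CH2:3].O=[S:1]=[O:5]`: C6-S1 and C3-O5 break, C6-C4 and C9-C3 each rise to a double bond, O5-S1 rises to a double bond, and C4-C9 drops to a single bond. As drawn, from left to right, this step is a retro-hetero-Diels-Alder loss of sulfur dioxide from a sultine to a diene. The reactant is a six-membered ring that runs S1, C6, C4, C9, C3, O5 and back to S1. S1 is a drawn stereocentre: besides its ring bonds to C6 and O5 it carries a doubly bonded oxygen. C6 is the other drawn stereocentre, and it bears one hydrogen and a trifluoroacetyl group, a ketone carbonyl with a trifluoromethyl group on its far side. C4 and C9 bear one hydrogen each, and C3 is a methylene bonded to O5. The products are an open-chain dienone and sulfur dioxide. In the dienone, C3 is now a methylene end, and the acyl carbon and C9 are drawn cis across C6-C4. S1 now bears two oxygens, O5 among them.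

One level throughout, B3LYP-D3(BJ)/def2-SVP, gas phase, geometries and harmonic frequencies included; in this class one molecule passes through the saddle point; each barrier is taken from the reactant at its lowest located minimum. The transition state computed for this step is the exo one. Vibrations keep half a quantum each even at absolute zero: the zero-point energy; its change on the way to the saddle point goes into the barrier. In electronic energy the barrier is 16.9 kcal/mol, with zero-point energy 15.4 kcal/mol: this step's correction comes to -1.5 kcal/mol. The class is counted over 324 steps: their median correction is -1.7 kcal/mol, and four in five of them fall between -1.9 kcal/mol and -1.5 kcal/mol; the step told here lies at the upper end of that range. On a further step of the class take 1.7 kcal/mol off the electronic barrier and keep a margin of 0.2 kcal/mol: that held in at least four of five counted steps. Applied here the rule yields 15.2 kcal/mol, the calculation 15.4 kcal/mol; that leaves 0.2 kcal/mol, which is inside the margin.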